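On first sight of the structures the forecaster judged that the reactant as drawn would need no prior isomerization. The step in question is `C/[C:3]([N:8]=[N+:6]=[N-:9])=[N:2]\c1ccc(-c2ccccc2Cl)cc1>>C[c:3]1[n:8][n:6][n:9][n:2]1-c1ccc(-c2ccccc2Cl)cc1`. On the left, C3 carries a methyl group, a double bond to N2 and the azide chain. N8 is the nitrogen attached to C3, N6 is the central nitrogen with the formal positive charge, and N9 is the terminal nitrogen with the formal negative charge. N2 carries the aryl ring, which leads on to a chlorophenyl ring. The product as drawn holds a five-membered ring. Its atoms are C3, N8, N6, N9 and N2, and the new bond is N2-N9. As drawn, from left to right, this step is an azide-tetrazole ring closure.

The forecaster reasoned that the azide must bend at N6 as N9 swings toward N2. It thought that this bending would be the main source of the barrier, together with the loss of conjugation between the imine and the aryl ring. The methyl group on C3 was thought to be a mild help to the closure, and the forecaster judged that the aryl group would cost a little by twisting out of the forming ring plane. The chlorinated far end of the molecule was thought to be too remote to matter. The forecaster argued that closure to the tetrazole ring should be clearly downhill. It concluded that the transition state should come early, with N2-N9 still long. It guessed one figure for the barrier and one for the N2-N9 distance, and it expected an early transition state.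

Now to the calculation. For what follows, unless something else is named, an energy here is a free energy (low modes after Grimme, 1 M) at ωB97X-D/def2-TZVP on geometries from B3LYP-D3(BJ)/def2-SVP in the gas phase, and a barrier is counted from the minimum at the reactant end of the path. The climb comes out as a barrier of 16.4 kcal/mol in free energy (low modes after Grimme, 1 M) above the minimum at the reactant end of the path at ωB97X-D/def2-TZVP//B3LYP-D3(BJ)/def2-SVP in the gas phase. The blind forecast of 19.0 kcal/mol for the barrier in free energy (low modes after Grimme, 1 M) above the minimum at the reactant end of the path at ωB97X-D/def2-TZVP//B3LYP-D3(BJ)/def2-SVP in the gas phase came out 2.6 kcal/mol too high. For the step from end to end, the calculation gives a -13.9 kcal/mol reaction energy in free energy (low modes after Grimme, 1 M) between the minima at the two ends of the path at ωB97X-D/def2-TZVP//B3LYP-D3(BJ)/def2-SVP in the gas phase.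

The new bond N2-N9 comes up now. The optimised structure has N2-N9 at 2.17 Å at the transition state. The forecast of 2.12 Å for N2-N9 came out 0.05 Å too short, which counts as a hit. The finished ring has N2-N9 at 1.36 Å at the product end of the path.

The electronic side of the step needs its terms defined. By bond order is meant the Wiberg bond order in the IAO basis, by charge the IAO charge, at B3LYP-D3(BJ)/def2-SVP. On the two atoms of the new bond, the calculation places a charge of -0.32 e on N2 at the reactant end of the path and a charge of -0.24 e on N2 at the transition state. The terminal azide nitrogen carries a charge of -0.12 e on N9 at the reactant end of the path and a charge of -0.07 e on N9 at the transition state.

Along the path the bonds change in one stage. Around the ring the computed structure shows an N2-N9 bond order of 0.33 at the transition state, a C3-N8 bond order of 1.15 and an N2-C3 bond order of 1.68. In the azide chain stands an N6-N9 bond order of 2.21. N2-N9 has made 24% of its change in bond order. As for the position of the saddle point on the path, the blind forecast that the transition state would be early holds: this is an early transition state.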